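Two bonds have to be made in the step `C/[N:3]=[N+:5](\C)[N-:1]C(=O)C(F)(F)F.N#CC[CH:7]=[CH2:2]>>C[N:3]1[N:5](C)[N:1](C(=O)C(F)(F)F)[CH2:2][C@H:7]1CC#N`: N3-C7 and N1-C2. No bond is drawn as broken outright: N3-N5 drops to a single bond and C7-C2 drops to a single bond. The step drawn here, read from left to right, is a 1,3-dipolar cycloaddition of an azimine to an alkene. On the left, N3 carries a methyl group and is double-bonded to N5, the middle atom, which carries the second methyl group and the formal positive charge. N1, at the other end, carries the formal negative charge and the trifluoroacetyl group. In the alkene, C7 bears the cyanomethyl group and C2 is the methylene end. Read off the product, N3 ends up on the carbon with the cyanomethyl group and N1 on the methylene end, and a five-membered ring of N3, N5, N1, C2 and C7 closes.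

The saddle point on this path has the endo shape, and it and the minima on both sides were optimised at B3LYP-D3(BJ)/def2-SVP; every other level here is a single point on those geometries. How high is the barrier at the geometry's own level? What does each other level give for this saddle point and for the reaction energy? How far does each barrier stand from the first?

What follows is electronic energy at B3LYP-D3(BJ)/def2-SVP in the gas phase wherever nothing else is named, with each barrier counted from the separated molecules. For the optimised saddle point, the calculation gives a 4.5 kcal/mol barrier in electronic energy above the separated molecules at B3LYP-D3(BJ)/def2-SVP in the gas phase. The step as a whole comes with a reaction energy of -46.9 kcal/mol in electronic energy between the separate, relaxed molecules of the two sides at B3LYP-D3(BJ)/def2-SVP in the gas phase.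

Next come the basis sets: three of the levels share one functional and differ in that alone. A single point with the second basis set yields a 4.6 kcal/mol barrier in electronic energy above the separated molecules at B3LYP-D3(BJ)/6-31G(d)//B3LYP-D3(BJ)/def2-SVP in the gas phase. The overall step there stands at a reaction energy of -46.1 kcal/mol in electronic energy between the separate, relaxed molecules of the two sides at B3LYP-D3(BJ)/6-31G(d)//B3LYP-D3(BJ)/def2-SVP in the gas phase. Set against B3LYP-D3(BJ)/def2-SVP, B3LYP-D3(BJ)/6-31G(d)//B3LYP-D3(BJ)/def2-SVP moves the barrier, counted from the separated molecules, by 0.2 kcal/mol, which counts as about the same, both in electronic energy in the gas phase. The third basis set gives a 12.1 kcal/mol barrier in electronic energy above the separated molecules at B3LYP-D3(BJ)/def2-TZVP//B3LYP-D3(BJ)/def2-SVP in the gas phase. Beside it stands a reaction energy of -35.8 kcal/mol in electronic energy between the separate, relaxed molecules of the two sides at B3LYP-D3(BJ)/def2-TZVP//B3LYP-D3(BJ)/def2-SVP in the gas phase. Set against B3LYP-D3(BJ)/def2-SVP, B3LYP-D3(BJ)/def2-TZVP//B3LYP-D3(BJ)/def2-SVP raises the barrier, counted from the separated molecules, by 7.6 kcal/mol, both in electronic energy in the gas phase.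

The last two levels change the functional. One keeps the basis set of the optimisation and has a 3.4 kcal/mol barrier in electronic energy above the separated molecules at PBE0-D3(BJ)/def2-SVP//B3LYP-D3(BJ)/def2-SVP in the gas phase, alongside a reaction energy of -54.9 kcal/mol in electronic energy between the separate, relaxed molecules of the two sides at PBE0-D3(BJ)/def2-SVP//B3LYP-D3(BJ)/def2-SVP in the gas phase. The other differs in both functional and basis set and has an 11.6 kcal/mol barrier in electronic energy above the separated molecules at ωB97X-D/6-311+G(d,p)//B3LYP-D3(BJ)/def2-SVP in the gas phase, alongside a reaction energy of -47.9 kcal/mol in electronic energy between the separate, relaxed molecules of the two sides at ωB97X-D/6-311+G(d,p)//B3LYP-D3(BJ)/def2-SVP in the gas phase. Set against B3LYP-D3(BJ)/def2-SVP, ωB97X-D/6-311+G(d,p)//B3LYP-D3(BJ)/def2-SVP raises the barrier, counted from the separated molecules, by 7.1 kcal/mol, both in electronic energy in the gas phase.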